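`CC(=O)c1ccc(/[CH:2]=[S+:5]/[O-:1])cc1.CC(=O)[C:6]#[CH:8]`

Two bonds have to be made: C2-C8 and O1-C6. In the same step, C2-S5 drops to a single bond and C8-C6 goes from a triple bond to a double bond. S5-O1 is drawn as a single bond in the reactant and in the product. The whole change reads `CC(=O)c1ccc(/[CH:2]=[S+:5]/[O-:1])cc1.CC(=O)[C:6]#[CH:8]>>CC(=O)c1ccc([C@@H:2]2[S:5][O:1][C:6](C(C)=O)=[CH:8]2)cc1`.

One partner is `CC(=O)c1ccc(/[CH:2]=[S+:5]/[O-:1])cc1`. Its reacting end is a chain of three atoms: C2, S5 and O1. C2 carries one hydrogen and is double-bonded to S5, S5 bears a formal positive charge, and O1, single-bonded to S5, bears a formal negative charge. The remaining group on C2 is a benzene ring, and that ring has an acetyl group para to C2.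

The other partner is `[CH:8]#[C:6]C(C)=O`, a molecule of four carbons. C6 and C8 are the two carbons of its triple bond. C8 is the terminal carbon and carries one hydrogen, while C6 carries an acetyl group. C2 therefore meets the hydrogen-bearing end of the triple bond, and O1 meets the acetyl-bearing end.

The product is `CC(=O)[C:6]1=[CH:8][C@H:2](c2ccc(C(C)=O)cc2)[S:5][O:1]1`. Its ring has five atoms: going round, C2, S5, O1, C6 and C8, and back to C2. The formal charges on S5 and O1 are gone. C6 holds O1 and keeps its acetyl group, and C8 keeps its hydrogen. C2 is a stereocentre, drawn as one mirror form, with four neighbours: its hydrogen, the benzene ring, S5 and C8. The benzene ring and its para acetyl group come through unchanged, so the product carries two acetyl groups, one on C6 and one on the benzene ring.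

As drawn, this reaction is a 1,3-dipolar cycloaddition of a sulfine (a thiocarbonyl oxide) to an alkyne; a card of that class is counted over 44 such reactions that we have computed ourselves, each with a path that joins its two ends; all of them are computed here along the path that bonds the substituted carbon of the alkyne to the oxygen end of the dipole, and vary in the group trans to the oxygen on the thiocarbonyl S-oxide's hydrogen-bearing carbon and in the group on the triple bond. Energies are electronic energies at ωB97M-V/def2-TZVP//B3LYP-D3(BJ)/def2-SVP in the gas phase; a barrier counts from the separated molecules. The card's median barrier is 17.9 kcal/mol, and eight of ten of its barriers lie between 15.9 kcal/mol and 20.4 kcal/mol. As an estimate for a member left out, the median of the others has a mean absolute error of 1.3 kcal/mol; for 75% of the members it lies within two kcal/mol. This reaction's own estimate, made without it, is 18.0 kcal/mol. Its calculated barrier is 15.5 kcal/mol. That lies under the lower end of the span of the card's middle eight tenths. The estimate missed by 2.5 kcal/mol, too high; that is larger than the card's mean error of 1.3 kcal/mol. At the saddle point, for C2-C8 eight of ten of the card's reactions have 2.06 Å to 2.24 Å, the card estimates 2.10 Å, and the calculation gives 2.08 Å; for O1-C6 eight of ten of the card's reactions have 2.13 Å to 2.42 Å, the card estimates 2.36 Å, and the calculation gives 2.30 Å. Judged by how far the bond changes have come, the transition state is early.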